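`c1ccc(O/[CH:5]=[CH:3]\[CH2:2][N:9]=[N+:7]=[N-:1])cc1`

Look at the two ends of the three-carbon chain in front of you: a phenoxy group sits on C5, and an azide group sits on C2 through its nitrogen N9. Here is the step as drawn: `c1ccc(O/[CH:5]=[CH:3]\[CH2:2][N:9]=[N+:7]=[N-:1])cc1>>c1ccc(O[C@@H:5]([N:1]=[N+:7]=[N-:9])[CH:3]=[CH2:2])cc1`. The step drawn here, read from left to right, is a [3,3]-sigmatropic shift of an allylic azide (Winstein rearrangement). What is the molecule on the left? It is an enol ether of phenol, with the double bond between C5 and C3. The phenoxy group on C5 and the azidomethyl group on C3 are drawn cis across that double bond. C2 is a methylene carbon between C3 and N9, and the azide runs from N9 through N7 to N1, with a formal plus charge on N7 and a formal minus charge on N1. And the molecule on the right? It is an allylic azide too: C5 bears a hydrogen, the phenoxy oxygen, the azide and a vinyl group made of C3 and C2. C5 is a stereocentre, drawn with one configuration. Which bonds change? N1-C5 forms and N9-C2 breaks. C3-C5 drops to a single bond, and C2-C3 rises to a double bond. In the azide on the right, you find the formal minus charge on N9. All energies are electronic energies in the gas phase; each reaction energy is taken between the reactant and the product, each at its lowest located minimum; both levels are run on one set of geometries, from B3LYP-D3(BJ)/def2-SVP. For this step the calculation gives a reaction energy of 0.6 kcal/mol at B3LYP-D3(BJ)/def2-SVP and of -1.0 kcal/mol at ωB97M-V/def2-TZVP: a shift of -1.6 kcal/mol; the two levels give the reaction energy opposite signs. Over 108 counted steps of this class, the same change of level shifts the reaction energy by -1.6 kcal/mol in the median, by -2.5 kcal/mol to -0.5 kcal/mol in eight of ten; this step, one of those counted, lies inside that span. For a further step of this class, its reaction energy at B3LYP-D3(BJ)/def2-SVP less 1.6 kcal/mol stands for the one at ωB97M-V/def2-TZVP, give or take 1.1 kcal/mol, that span's farthest reach from its median; it is the shift's spread that the margin measures: how near either level comes to the true value is another matter. On this step 0.6 kcal/mol less 1.6 kcal/mol gives -1.0 kcal/mol, which is the value computed at ωB97M-V/def2-TZVP to the tenth.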